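Which bonds have to be made and broken in this step, `c1ccc([C:9](=[O:2])[N-:4][N+:3]#[C:1]c2ccoc2)cc1>>c1ccc(-[c:9]2[o:2][c:1](-c3ccoc3)[n:3][n:4]2)cc1`, and what does the calculation say of its barrier?

The step drawn here, read from left to right, is a ring closure of an N-acyl nitrile imine to a 1,3,4-oxadiazole.

Start with the list of changes, read from the labels. C1-O2 forms, and it is the one new bond, between two atoms that stand apart in the reactant. No bond breaks outright: the other three changes are changes of order between atoms that stay bonded. C9-O2, the carbonyl double bond of the reactant, drops to a single bond. C1-N3, drawn as a triple bond, drops to a double bond. N4-C9, a single bond as drawn, rises to a double bond.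

Now look at the molecule that carries those labels. The reactant is one open chain with a ring at each end of its backbone. C9 is the carbonyl carbon: it bears a phenyl ring, the oxygen O2 and the nitrogen N4. N4 has a formal negative charge and is bonded to N3, which has a formal positive charge. N3 is triple-bonded to C1, and C1 bears a furan ring, attached through a beta carbon of the furan. Read along the backbone, the atoms run O2, C9, N4, N3, C1, so the two ends of this five-atom stretch are the two atoms of the new bond. No atom enters or leaves.

The product, `c1ccc(-[c:9]2[n:4][n:3][c:1](-c3ccoc3)[o:2]2)cc1`, holds a new five-membered ring made of those five atoms. O2 now stands between two ring carbons, C9 bears the phenyl ring, C1 bears the furan ring, and both formal charges are gone.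

In this class one molecule passes through the saddle point; level, geometries and harmonic frequencies: B3LYP-D3(BJ)/def2-SVP, gas phase; both barriers count from the reactant at its lowest located minimum.

The energy that vibrations keep at absolute zero, the zero-point energy, differs between starting point and saddle point: that difference is added.

In electronic energy 6.6 kcal/mol, with zero-point energy 6.2 kcal/mol: this reaction's correction comes to -0.4 kcal/mol.

Four in five of 97 counted reactions of the class show a correction from -0.5 kcal/mol to -0.3 kcal/mol, median -0.4 kcal/mol.

For a further reaction of the class: its electronic barrier less 0.4 kcal/mol, margin 0.1 kcal/mol: enough in at least four of five counted reactions.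

6.6 kcal/mol less 0.4 kcal/mol leaves 6.2 kcal/mol; computed: 6.2 kcal/mol; the gap, 0.0 kcal/mol, lies inside the margin.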